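I read the drawing first. The reactant is `CO[C:4](=O)[C@@:7]1(C)[CH:2]=[CH:8][C:3](C(F)(F)F)=[CH:5]1`. C7 carries the ester group, bonded through C4, and a methyl group. Its ring neighbour C2 carries one hydrogen. Its other ring neighbour C5 carries one hydrogen too. The trifluoromethyl group sits on C3. The ring has five carbon atoms. The product is `CO[C:4](=O)[C@@H:2]1[C:7](C)=[CH:5][C:3](C(F)(F)F)=[CH:8]1`. Now C2 carries the ester group and a hydrogen. C7 keeps its methyl group. I write the change down. C4-C2 forms and C4-C7 breaks. C7-C5 and C8-C3 rise to double bonds. C2-C8 and C3-C5 drop to single bonds. As drawn, from left to right, this step is a [1,5]-sigmatropic shift of an acyl group around a cyclopentadiene ring.

Before any number, I ask what one would expect from these structures. The forecaster reasoned that an ester carbon should migrate across a diene more easily than an alkyl carbon. It reasoned that the carbonyl carbon could use its empty antibonding orbital in a bridging transition state. The trifluoromethyl group on C3 should raise the barrier slightly. The methyl group on C7 should help a little. The forecaster guessed a figure for the barrier from these points. The ester should bridge C7 and C2 symmetrically. C4-C2 should form as C4-C7 breaks, with neither bond ahead of the other. The forecaster concluded that the path would run in a single concerted stage through one transition state. The forecaster judged that this balanced bridging would make the transition state central.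

I fix the terms now. Energies are given in electronic energy at B3LYP-D3(BJ)/def2-SVP in the gas phase and a barrier is counted from the minimum at the reactant end of the path, unless something else is named. The bond orders are of Wiberg's kind, in the IAO basis.

I follow C4 along the path. For C4-C2 and C4-C7, once 1% of the stretch of the path in which the bonds change lies behind, the electronic energy at B3LYP-D3(BJ)/def2-SVP in the gas phase has come to 8.0 kcal/mol above the minimum at the reactant end of the path; C4-C2 measures 2.24 Å (bond order 0.07), C4-C7 measures 1.57 Å (0.86).

Where does the transition state lie? The transition state lies at 48% of the stretch of the path in which the bonds change. The blind forecast that the transition state would be central holds: early or late is judged here by the bond orders: on average the two forming and breaking bonds have come 49% of their way at the transition state (early under 40%, late over 60%), which makes it central; the place on the way, in per cent of the stretch, is a second measure.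

How high is the climb? The calculation gives a barrier of 30.1 kcal/mol at ωB97M-V/def2-TZVP//B3LYP-D3(BJ)/def2-SVP in the gas phase, in electronic energy, above the minimum at the reactant end of the path. The path itself carries a barrier of 27.8 kcal/mol at B3LYP-D3(BJ)/def2-SVP in the gas phase, in electronic energy, above the minimum at the reactant end of the path. The blind forecast of 28.0 kcal/mol for the barrier in electronic energy above the minimum at the reactant end of the path at B3LYP-D3(BJ)/def2-SVP in the gas phase turned out 0.2 kcal/mol too high, which counts as a hit.

On the form of the path, the blind forecast that the path would run in one stage holds: the path runs in one stage.

How do C4-C2 and C4-C7 compare in their timing? C4-C2 reaches half of its change at 50% of the stretch of the path in which the bonds change, and C4-C7 reaches half of its change at 46% of that stretch. The blind forecast that the two bonds would change together along the path is left without a verdict here.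

Back at C4-C2 and C4-C7, once 73% of the stretch of the path in which the bonds change lies behind, the electronic energy at B3LYP-D3(BJ)/def2-SVP in the gas phase has come to 14.8 kcal/mol above the minimum at the reactant end of the path; C4-C2 measures 1.63 Å (bond order 0.82), C4-C7 measures 2.12 Å (0.11).

At 73% of that stretch the path is not yet at its end: the energy there lies 18.5 kcal/mol above the minimum at the product end of the path. The step has a -3.7 kcal/mol reaction energy at B3LYP-D3(BJ)/def2-SVP in the gas phase, in electronic energy, between the minima at the two ends of the path.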